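Start with the ring as drawn, `C[C:1]1=[N:2][CH2:7][CH:4]=[CH:8][C:9]1=O`. It has six members. C1 carries a methyl group and is double-bonded to N2. N2 is tied to the methylene carbon C7. C7 sits next to the ring alkene made of C4 and C8, and C8 is attached to the ketone carbon C9, which closes the ring back onto C1. The products are `O=[C:9]=[CH:8][CH:4]=[CH2:7]` and `C[C:1]#[N:2]`, so two ring bonds go: C9-C1 breaks and C7-N2 breaks. In the drawn structures C1-N2 rises to a triple bond, C7-C4 rises to a double bond, C8-C4 drops to a single bond, and C9-C8 rises to a double bond. The six reacting atoms are the six ring atoms themselves.

From the structures one would expect a ring-opening in a single stage, with no intermediate on the way. The forecaster reasoned that every pi bond of the ring should shift by one position while the two single bonds open, but was mistaken about the C1-N2 pi bond, which stays in place. It thought that C7-N2 should be the weaker bond of the two, and that the lone pair on nitrogen would help it go, though this last idea is probably mistaken: the lone pair lies anti to C9-C1 and is placed to help that bond break instead. It reasoned that C9-C1 should be the stronger bond, so it expected C7-N2 to change before C9-C1. The forecaster judged that splitting a conjugated ring into a nitrile and a reactive ketene should cost energy, so it expected a late transition state. For the barrier the forecaster thought that the gain from the new triple bond would pull the value down, and that the unstable ketene would push it back up.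

Now walk the path from the ring toward the fragments. Two conventions come in here: energies are given in electronic energy at B3LYP-D3(BJ)/def2-SVP in the gas phase, unless something else is named, and a barrier is counted from the minimum at the reactant end of the path, and by bond order is meant the Wiberg bond order in the IAO basis.

What to look at near the start of the bond changes is how the two ring bonds stand: 4% into the stretch of the path in which the bonds change, the electronic energy at B3LYP-D3(BJ)/def2-SVP in the gas phase stands at 17.2 kcal/mol above the minimum at the reactant end of the path; C9-C1 is 1.54 Å long (bond order 0.93), C7-N2 is 1.57 Å long (0.96).

Next, where is the top? According to the calculation, the transition state comes at 62% of the stretch of the path in which the bonds change. The climb comes out as a 60.7 kcal/mol barrier in electronic energy above the minimum at the reactant end of the path at B3LYP-D3(BJ)/def2-SVP in the gas phase. A second energy evaluation on the same geometries gives a 64.2 kcal/mol barrier in electronic energy above the minimum at the reactant end of the path at ωB97M-V/def2-TZVP//B3LYP-D3(BJ)/def2-SVP in the gas phase. On the height of the barrier: the blind forecast of 38.0 kcal/mol for the barrier in electronic energy above the minimum at the reactant end of the path at B3LYP-D3(BJ)/def2-SVP in the gas phase lies 22.7 kcal/mol under the calculated value. On the position of the top: the blind forecast that the transition state would be late holds: judged by how far the bond changes have come, the transition state is late.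

Beyond the top, look again at the same two bonds, and at the energy on the product side: 77% into the stretch of the path in which the bonds change, the electronic energy at B3LYP-D3(BJ)/def2-SVP in the gas phase stands at 57.4 kcal/mol above the minimum at the reactant end of the path; C9-C1 is 2.24 Å long (bond order 0.18), C7-N2 is 2.28 Å long (0.16).

Do the two bonds open one after the other? The calculation finds that C7-N2 reaches half of its change at 49% of the stretch of the path in which the bonds change, and that C9-C1 reaches half of its change at 55% of that stretch. On the sequence: the blind forecast that C7-N2 would change before C9-C1 along the path has the numbers leaning for it: they put C7-N2 ahead, though not by enough on every measure for a firm call. On the shape of the path: the forecast that the path would run in one stage holds: the path runs in one stage.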